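Exam question: follow this step from the reactant end to the product end, and state how high the barrier is and where the transition state lies.

At the reactant end stands `O=[C:5]1[CH:7]=[C:8](C2OCCO2)[C@H:2]1F`. The molecule holds a four-membered ring with a carbonyl group in it. Going round that ring one meets C5, which bears the carbonyl oxygen, then C7, which bears one hydrogen, then C8, then C2. C7-C8 is the double bond of the ring, and C5-C7, C8-C2 and C5-C2 are drawn as single bonds. C8 carries a dioxolane ring, attached through the carbon between its two oxygen atoms. C2 carries the fluorine atom and one hydrogen, and it is bonded to both C8 and C5.

The structure at the product end is `O=[C:5]=[CH:7]/[C:8](C1OCCO1)=[CH:2]\F`. There C5 has two double bonds, one to oxygen and one to C7. C8 has a double bond to C2, which still bears fluorine and hydrogen.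

Reading the two drawings against each other gives the list of changes. C5-C2 breaks. C5-C7 rises to a double bond. C8-C2 rises to a double bond. C7-C8 drops to a single bond. The dioxolane ring and the carbon-fluorine bond appear unchanged on both sides.

As drawn, from left to right, this step is an electrocyclic ring opening of a cyclobutenone to a vinylketene.

Three things stay open. Does the path pass through an intermediate? Where along the path does the transition state lie? How high is the barrier of this step?

Of the four bonds on the list, C5-C2 is the one that disappears from the drawing. Its length and bond order are the measure to follow along the path. Bond orders are Wiberg bond orders in the IAO basis. What follows is electronic energy at B3LYP-D3(BJ)/def2-SVP in the gas phase wherever nothing else is named, with each barrier counted from the minimum at the reactant end of the path.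

On the question of an intermediate, the path runs in one stage.

Look now at the ring bond C5-C2 on the climb. 51% into the stretch of the path in which the bonds change, the electronic energy at B3LYP-D3(BJ)/def2-SVP in the gas phase stands at 33.1 kcal/mol above the minimum at the reactant end of the path; C5-C2 is 2.09 Å long (bond order 0.44).

Where, then, is the saddle point? The transition state comes at 53% of the stretch of the path in which the bonds change, and judged by how far the bond changes have come, the transition state is central.

At what point of the stretch does the ring bond itself pass the middle of its change? C5-C2 reaches half of its change at 48% of the stretch of the path in which the bonds change.

Now the height of the saddle point. The climb comes out as a barrier of 33.2 kcal/mol in electronic energy above the minimum at the reactant end of the path at B3LYP-D3(BJ)/def2-SVP in the gas phase. Beside it stands a barrier of 36.8 kcal/mol in electronic energy above the minimum at the reactant end of the path at ωB97M-V/def2-TZVP//B3LYP-D3(BJ)/def2-SVP in the gas phase.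

Then take the same bond, C5-C2, on the descent, at the close of the stretch in which the bonds change. 99% into the stretch of the path in which the bonds change, the electronic energy at B3LYP-D3(BJ)/def2-SVP in the gas phase stands at 17.3 kcal/mol above the minimum at the reactant end of the path; C5-C2 is 2.50 Å long (bond order 0.10).

The point at 99% of that stretch is not the path's end: its energy stands 26.2 kcal/mol above the minimum at the product end of the path. The calculation gives a reaction energy in electronic energy between the minima at the two ends of the path at B3LYP-D3(BJ)/def2-SVP in the gas phase that comes to -8.9 kcal/mol.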